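Start with the drawing. The ring in `CC(=O)N(C)[C:3]1=[C:2](C(F)(F)F)[N:1](C)[C:6](=[O:7])[C:5]1=O` has five atoms: N1, C2, C3, C5 and C6. N1 carries a methyl group, C2 carries a trifluoromethyl group, and C5 and C6 each carry a carbonyl oxygen. C3 is double-bonded to C2 and holds the group that varies, here acetyl(methyl)amino. The partner, `CCC(=O)[C:3]1=[C:2](C(F)(F)F)[N:1](C)[C:6](=[O:7])[C:5]1=O`, has propanoyl on C3, and nothing else differs.

The step as drawn is `CC(=O)N(C)[C:3]1=[C:2](C(F)(F)F)[N:1](C)[C:6](=[O:7])[C:5]1=O>>CC(=O)N(C)[C:3](/[C:2](C(F)(F)F)=[N:1]/C)=[C:5]=O.[C-:6]#[O+:7]`. Two bonds break, N1-C6 and C6-C5. C6 leaves with O7 as carbon monoxide. C6-O7 rises to a triple bond, N1-C2 rises to a double bond, C3-C2 drops to a single bond, and C5-C3 rises to a double bond. That leaves a ketene at C5 and an imine at C2.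

So the varied group sits on C3. No drawn bond forms or breaks at C3, and C3 is the neighbour of C5, one end of the breaking C6-C5.

The forecaster reasoned that the amide nitrogen would push electron density into the ring and stabilise the reactant. It expected the same nitrogen to be unwelcome on the alpha carbon of the ketene, in the transition state and in the product. The forecaster thought that the propanoyl carbonyl would do little for the reactant ring and would stabilise the developing ketene. It also expected C5 to carry its developing negative character with less trouble beside an acceptor. The forecaster concluded that the propanoyl member would have the lower barrier, by a gap that should stand clear of the noise.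

The level is ωB97M-V/def2-TZVP//B3LYP-D3(BJ)/def2-SVP in the gas phase and the energies are given in electronic energy, unless something else is named; a barrier is counted from the reactant at its lowest located minimum. The blind forecast that the propanoyl member would have the lower barrier holds: the barrier in electronic energy above the reactant at its lowest located minimum at ωB97M-V/def2-TZVP//B3LYP-D3(BJ)/def2-SVP in the gas phase for the acetyl(methyl)amino member, 47.1 kcal/mol, is higher than that for the propanoyl member, 41.0 kcal/mol. On the size of the effect, the blind forecast of 3.0 kcal/mol for the gap by which the propanoyl member would lie below the other, both barriers taken in electronic energy above the reactant at its lowest located minimum at ωB97M-V/def2-TZVP//B3LYP-D3(BJ)/def2-SVP in the gas phase, came out 3.1 kcal/mol too small. From one member to the other, the barrier in electronic energy above the reactant at its lowest located minimum at ωB97M-V/def2-TZVP//B3LYP-D3(BJ)/def2-SVP in the gas phase of the propanoyl member lies 6.1 kcal/mol below that of the acetyl(methyl)amino member.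

Now the two transition states. C5 is the neighbour of C3. The next bond to ask about is C6-C5. C6-C5 at the transition state of the acetyl(methyl)amino member, 2.25 Å, is longer than that bond at the transition state of the propanoyl member, 2.15 Å. Then N1-C6, at the other side of the departing carbon: N1-C6 at the transition state of the acetyl(methyl)amino member, 2.18 Å, is longer than that bond at the transition state of the propanoyl member, 2.13 Å.

How far has each bond come? Here the bond orders are of Wiberg's kind, in the IAO basis, at B3LYP-D3(BJ)/def2-SVP. The share of its change in bond order that C6-C5 has made at the transition state of the acetyl(methyl)amino member, 72%, is larger than that at the transition state of the propanoyl member, 64%. For the other breaking bond, the share of its change in bond order that N1-C6 has made at the transition state of the acetyl(methyl)amino member, 79%, and that at the transition state of the propanoyl member, 77%, are about the same. As for the position on the path, the transition state is late in both members.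

At the end of the step, the reaction energy in electronic energy between the separate, relaxed molecules of the two sides at ωB97M-V/def2-TZVP//B3LYP-D3(BJ)/def2-SVP in the gas phase for the acetyl(methyl)amino member, 30.1 kcal/mol, is higher than that for the propanoyl member, 25.1 kcal/mol.

Does the barrier go along with the C6-C5 distance at the transition state here?

In this pair the lower barrier in electronic energy above the reactant at its lowest located minimum at ωB97M-V/def2-TZVP//B3LYP-D3(BJ)/def2-SVP in the gas phase goes with the shorter C6-C5 distance at the transition state.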